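Notes on one ring closure, for later. What the forecaster could see: the two structures, the bonds that change, the level and the medium. What it could not see: any number from the calculation, so the ideas in the next lines come from reading the structures alone.

Here is the step as drawn: `C/[N:4]=[CH:7]\C.C/[N:1]=[CH:2]\N>>C[N:1]1[C@@H:2](N)[N:4](C)[C@@H:7]1C`. Partner A is `C/[N:1]=[CH:2]\N`, which bears N1 and C2, and partner B is `C/[CH:7]=[N:4]\C`, which bears N4 and C7.

Read the drawing first. Partner A has a methyl group on N1 and an amino group on C2, and its double bond runs between those two atoms. Partner B has a methyl group on N4 and a methyl group on C7, again with the double bond between the two labelled atoms. The product is a ring of four atoms in the order N1, C2, N4, C7, so the two nitrogens stand on opposite corners. The amino group stays on C2 and the methyl group stays on C7, one on each carbon of the ring. Two bonds form, C2-N4 and N1-C7. C2-N1 and C7-N4 each drop to a single bond.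

The forecaster reasoned that a concerted closure across both double bonds would be electronically disfavored. It reasoned that the path should escape through strong asynchrony, with the nitrogen of one partner adding to the carbon of the other. The forecaster argued that the amino group on C2 would donate into the double bond of partner A. That donation should make N1 the best nucleophile present and should blunt C2 as an electrophile. The forecaster judged C7 to be the most electrophilic atom of the two partners. N1-C7 should therefore be the first and most advanced contact at the transition state. C2-N4 should form late and should still be long there. The forecaster reasoned that the loss of both double bonds and the closing of the ring would push the barrier up. It expected the donation and the asynchrony to pull the barrier down somewhat. The forecaster concluded that the transition state would be central overall, since one bond would be nearly made while the other would only be beginning.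

Now the calculation, starting from the geometry of the saddle point. The optimised structure has N1-C7 measuring 1.53 Å at the transition state. The forecast of 1.80 Å for N1-C7 came out 0.27 Å too long. Now the other new bond. The same structure has C2-N4 measuring 2.35 Å. The forecast of 2.30 Å for C2-N4 came out 0.05 Å too short, which counts as a hit. The finished ring has C2-N4 measuring 1.47 Å at the product end of the path and N1-C7 measuring 1.47 Å.

Bond orders next: by bond order is meant the Wiberg bond order in the IAO basis, by charge the IAO charge, at B3LYP-D3(BJ)/def2-SVP. For the two bonds being made, the saddle point has an N1-C7 bond order of 0.84 at the transition state and a C2-N4 bond order of 0.23. The two drawn double bonds stand at a C2-N1 bond order of 1.34 and a C7-N4 bond order of 1.12. Counted as progress, N1-C7 has made 85% of its change in bond order, and C2-N4 has made 24% of its change in bond order. On average the two forming bonds stand at 54% of their change in bond order. The pair comes with a synchronicity of 0.43 at the transition state. As to the overall look of this saddle point, the blind forecast that the transition state would be central holds: this is a central transition state. N1-C7 is further along than C2-N4 at the transition state, and along the path N1-C7 changes before C2-N4. Along the path the bonds change in one stage.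

Charge comes next. Partner A has given up 0.42 e of charge at the transition state, and partner B has taken up 0.42 e of charge at the transition state. Atom by atom, N1 has a charge of -0.38 e on N1 at the reactant end of the path and a charge of -0.17 e on N1 at the transition state. For N4 the two values are a charge of -0.28 e on N4 at the reactant end of the path and a charge of -0.58 e on N4 at the transition state.

What does reaching this geometry cost? Unless something else is named, an energy here is an electronic energy at M06-2X/def2-TZVP on geometries from B3LYP-D3(BJ)/def2-SVP in the gas phase, and a barrier is counted from the separated molecules. The bill splits by partner: the 8.8 kcal/mol of electronic energy to distort partner A, the 29.7 kcal/mol of electronic energy to distort partner B and the electronic interaction energy of -2.5 kcal/mol between them add up to the barrier of 36.0 kcal/mol in electronic energy above the separated molecules at B3LYP-D3(BJ)/def2-SVP in the gas phase. The electronic distortion energy of partner B at B3LYP-D3(BJ)/def2-SVP in the gas phase, 29.7 kcal/mol, is larger than that of partner A, 8.8 kcal/mol. Back on the convention set down above, the calculation gives a 41.6 kcal/mol barrier in electronic energy above the separated molecules at M06-2X/def2-TZVP//B3LYP-D3(BJ)/def2-SVP in the gas phase. The blind forecast of 36.0 kcal/mol for the barrier in electronic energy above the separated molecules at M06-2X/def2-TZVP//B3LYP-D3(BJ)/def2-SVP in the gas phase came out 5.6 kcal/mol too low.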